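`C[Se@:3](=[O:6])[CH2:8][CH2:4]C(=O)C(F)(F)F>>C[Se:3][OH:6].O=C(C(F)(F)F)[CH:4]=[CH2:8]`

`CC(=O)N[CH2:4][CH2:8][Se@@:3](C)=[O:6]>>CC(=O)N[CH:4]=[CH2:8].C[Se:3][OH:6]`

As drawn, from left to right, either reaction is a selenoxide syn elimination.

Common to the trifluoroacetyl member and the acetamido member is the reacting core: a methyl selenoxide in which Se3 carries a methyl group, the oxygen O6 and the methylene carbon C8, and C8 is joined to C4, which bears the hydrogen H4. In each reaction H4-O6 forms, while H4-C4 and C8-Se3 break. C4-C8 rises to a double bond, and Se3-O6 drops to a single bond. The one group that is changed sits directly on C4, an atom that gives up H4 and becomes one end of the new double bond. In the trifluoroacetyl member, C4 bears a trifluoroacetyl group, attached through its carbonyl carbon. In the acetamido member, C4 bears an acetamido group, attached through its nitrogen. Each reaction gives two products. One is the same in both: methaneselenenic acid, with Se3 bonded to the methyl group and to O6, and O6 bonded to the former H4. The other is an alkene with C4 and C8 as its doubly bonded carbons: a vinyl ketone carrying a trifluoromethyl group from the trifluoroacetyl member, and a vinyl amide from the acetamido member.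

No structure is optimised anew for the other kind of energy: geometries and harmonic frequencies are those of B3LYP-D3(BJ)/def2-SVP; every barrier below is computed at B3LYP-D3(BJ)/def2-SVP in the gas phase; no lower barrier is named where the two lie within 1.0 kcal/mol; both members' barriers are counted from the reactant at its lowest located minimum; 298.15 K and 1 atm, ideal gas, are the conditions of the free energies. In electronic energy one finds a barrier of 14.5 kcal/mol for the trifluoroacetyl member and of 22.0 kcal/mol for the acetamido member; the gap is 7.5 kcal/mol, and the lower barrier is the trifluoroacetyl member's. The trifluoroacetyl member's barrier stands at 10.7 kcal/mol and the acetamido member's at 18.0 kcal/mol in free energy; the trifluoroacetyl member's is the lower by 7.3 kcal/mol. The change from electronic energy to free energy moves the trifluoroacetyl member's barrier by -3.8 kcal/mol and the acetamido member's by -4.0 kcal/mol; the gap between the two, counted as the acetamido member's barrier less the trifluoroacetyl member's, changes from +7.5 kcal/mol to +7.3 kcal/mol, by 0.2 kcal/mol. Taking the counted pairs of the class together, 76 pairs of 74 reactions, the sizes of the moves have these medians: 3.9 kcal/mol for a barrier, 0.4 kcal/mol for a gap; for eight of ten gaps the move is 0.9 kcal/mol or less; the order that is called in electronic energy, in 50 pairs, stands in free energy in 40, is turned round in 1 and is too close to call in 9; the class's count takes in this pair too. With a further pair of the class in view, the gap in free energy is estimated as the gap in electronic energy, plus or minus 0.9 kcal/mol in eight cases of ten; a single barrier is another matter: its median move, 3.9 kcal/mol, is at least twice the gap's, 0.4 kcal/mol; none of these numbers says how accurate the harmonic treatment is. This pair's gap moves by 0.2 kcal/mol, within the allowance of 0.9 kcal/mol; the trifluoroacetyl member has the lower barrier in electronic energy and in free energy alike: the order holds.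

How often such an estimate holds was counted on some computed cases of the class; for further cases it may hold less often.

Outside that comparison, on the same geometries, the more reliable ωB97M-V/def2-TZVP gives electronic barriers of 19.2 kcal/mol for the trifluoroacetyl member and 30.0 kcal/mol for the acetamido member.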